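Notes to self on what "the barrier" means for this cycloaddition. Start with the drawing. In `[CH:1]#[N+:7][CH2-:2]` the central N7 carries a formal positive charge and sits between the terminal C1, drawn with a triple bond to it, and the methylene end C2, which carries the formal negative charge. In `O=[N+]([O-])/[CH:4]=[CH:9]/C1CC1` the nitro group sits on C4 and the cyclopropyl ring on C9, trans across the double bond. The product `O=[N+]([O-])[C@@H:4]1[CH:1]=[N:7][CH2:2][C@H:9]1C1CC1` holds a new five-membered ring. C1-C4 forms and C2-C9 forms, C1-N7 drops from a triple to a double bond, and C4-C9 drops to a single bond. The nitro carbon ends up next to the imine carbon, the cyclopropyl carbon next to the methylene.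

One saddle point, then. How high is it, and in which kind of energy, and counted from where?

Convention for these notes: what follows is electronic energy at ωB97M-V/def2-TZVP on geometries from B3LYP-D3(BJ)/def2-SVP in the gas phase wherever nothing else is named, with each barrier counted from the separated molecules. On that footing the saddle point means a 3.4 kcal/mol barrier in electronic energy above the separated molecules at ωB97M-V/def2-TZVP//B3LYP-D3(BJ)/def2-SVP in the gas phase.

Now the kinds of energy. Zero-point energy is the vibrational energy a molecule keeps even in its lowest vibrational state. Putting it in leaves a 4.9 kcal/mol barrier in electronic energy with zero-point energy above the separated molecules at ωB97M-V/def2-TZVP//B3LYP-D3(BJ)/def2-SVP in the gas phase. The thermal step to enthalpy comes next, and going from electronic energy to enthalpy at B3LYP-D3(BJ)/def2-SVP in the gas phase moves the barrier, counted from the separated molecules, by 0.8 kcal/mol, which counts as about the same. What does free energy do to the count? With all modes harmonic I get a 16.9 kcal/mol barrier in free energy (harmonic, 1 atm) above the separated molecules at ωB97M-V/def2-TZVP//B3LYP-D3(BJ)/def2-SVP in the gas phase. Treating the low modes differently yields a 17.2 kcal/mol barrier in free energy (low modes after Grimme, 1 atm) above the separated molecules at ωB97M-V/def2-TZVP//B3LYP-D3(BJ)/def2-SVP in the gas phase. How does the standard state enter? Switching it, harmonic modes again, turns the entry into a 15.0 kcal/mol barrier in free energy (harmonic, 1 M) above the separated molecules at ωB97M-V/def2-TZVP//B3LYP-D3(BJ)/def2-SVP in the gas phase.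

Second question: from where do I count? Back in the bare kind of energy, the same saddle point is an 8.4 kcal/mol barrier in electronic energy above the complex of the two partners at ωB97M-V/def2-TZVP//B3LYP-D3(BJ)/def2-SVP in the gas phase. With harmonic modes the entry for that zero is an 11.3 kcal/mol barrier in free energy (harmonic, 1 M) above the complex of the two partners at ωB97M-V/def2-TZVP//B3LYP-D3(BJ)/def2-SVP in the gas phase. How far apart do the two zeros lie at the level of the geometries? There, counted from the complex of the two partners the barrier in electronic energy at B3LYP-D3(BJ)/def2-SVP in the gas phase is 6.6 kcal/mol higher than counted from the separated molecules. One caution: in a basis of this size each partner borrows the other's basis functions once the two are close, which lowers the complex and the transition state by a few kcal/mol against the separated molecules (basis-set superposition).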